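The forecaster thought of a four-atom chain on seeing `c1ccc(O[C:9]([CH:10]=[C:7]=[O:2])=[O:5])cc1.COC[CH:6]=[O:1]>>COC[C@@H:6]1[O:5][C:9](Oc2ccccc2)=[CH:10][C:7](=[O:2])[O:1]1`: O5, C9, C10 and C7, set against the two-atom unit of C6 and O1.

As drawn, from left to right, this step is a [4+2] cycloaddition of an alpha-oxoketene with a carbonyl compound to a 1,3-dioxin-4-one.

Partner A is `[O:2]=[C:7]=[CH:10][C:9](=[O:5])Oc1ccccc1`, which bears O2, O5, C7, C9 and C10, and partner B is `COC[CH:6]=[O:1]`, which bears O1 and C6.

The drawing settles what must change. The bonds that form are O5-C6 and C7-O1. C6-O1, O5-C9 and C10-C7 each drop to a single bond, and C9-C10 rises to a double bond. The product holds a six-membered ring.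

What has to be known beyond the drawing? How long is each forming bond at the saddle point, how high is the barrier, and where on the path does the saddle point lie?

The forecaster reasoned that the central ketene carbon C7 would be strongly electrophilic between its cumulated double bonds. The lone pair of O1 should add to it readily. That attack should pull electron density through the chain toward O5, and O5 should then close onto C6. The forecaster expected C7-O1 to be short at the saddle point and O5-C6 to be still long. The forecaster reasoned that two molecules joining would pay an entropic cost on top of the electronic barrier. It judged both partners reactive, so the electronic part should be low. The forecaster judged the transition state central overall. It reasoned that C7-O1 should be largely formed while O5-C6 should have barely begun, and, mistakenly, that C7 should already be pyramidalizing, when this linear carbon in fact bends to become trigonal planar.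

Now the optimised saddle point. How long is the bond to the ketene carbon? The structure has C7-O1 at 1.89 Å at the transition state.

The forecast of 1.85 Å for C7-O1 was 0.04 Å too short, which counts as a hit.

And the bond at the other end of the chain? Here the structure has O5-C6 at 2.16 Å.

The forecast of 2.40 Å for O5-C6 was 0.24 Å too long.

For scale, the finished ring has C7-O1 at 1.40 Å at the product end of the path and O5-C6 at 1.44 Å.

What is being counted once energies enter? Unless something else is named, an energy here is a free energy (harmonic, 1 atm) at ωB97M-V/def2-TZVP on geometries from B3LYP-D3(BJ)/def2-SVP in the gas phase, and a barrier is counted from the separated molecules.

Is the ring worth forming at all? The calculation has a -3.8 kcal/mol reaction energy in free energy (harmonic, 1 atm) between the separate, relaxed molecules of the two sides at ωB97M-V/def2-TZVP//B3LYP-D3(BJ)/def2-SVP in the gas phase.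

What does the change of shape cost? The calculation asks for 17.5 kcal/mol of electronic energy to distort partner A into its transition-state shape at B3LYP-D3(BJ)/def2-SVP in the gas phase. Beside it stands 3.4 kcal/mol of electronic energy to distort partner B into its transition-state shape at B3LYP-D3(BJ)/def2-SVP in the gas phase. What do the partners get back from each other? The optimised structure carries an electronic interaction energy of -23.2 kcal/mol between the two distorted partners at the transition state at B3LYP-D3(BJ)/def2-SVP in the gas phase.

How high is the climb? It comes out as a 17.5 kcal/mol barrier in free energy (harmonic, 1 atm) above the separated molecules at ωB97M-V/def2-TZVP//B3LYP-D3(BJ)/def2-SVP in the gas phase.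

The blind forecast of 24.0 kcal/mol for the barrier in free energy (harmonic, 1 atm) above the separated molecules at ωB97M-V/def2-TZVP//B3LYP-D3(BJ)/def2-SVP in the gas phase was 6.5 kcal/mol too high.

That leaves the place of the saddle point on the path, and the electrons have to be consulted for it. Here the charges are IAO charges and the bond orders are of Wiberg's kind, in the IAO basis, at B3LYP-D3(BJ)/def2-SVP.

Has charge moved between the partners? Partner A has taken up 0.14 e of charge at the transition state, and partner B has given up 0.14 e of charge at the transition state.

What of the bonds already present? The chain shows a C9-C10 bond order of 1.19 at the transition state, an O5-C9 bond order of 1.56 and a C10-C7 bond order of 1.43.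

And the forming bonds? The saddle point shows a C7-O1 bond order of 0.34 and an O5-C6 bond order of 0.17. C7-O1 has covered 36% of the way to its product bond order, and O5-C6 has covered 20% of the way to its product bond order. The two forming bonds have made 28% of their change in bond order on average.

The blind forecast that the transition state would be central does not hold: the saddle point is early.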